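`[H]/N=[C:9](/N)[CH:2](N=C)[CH2:6][NH2:3]`

Question: what does replacing a hydrogen on C2 by a methylideneamino group do to the barrier of this fragmentation, and what differs at the two transition states?

Start with the structures as drawn. In `[H]/N=[C:9](/N)[CH:2](N=C)[CH2:6][NH2:3]` the amidine carbon C9 is bonded to C2, C2 to the methylene carbon C6, and C6 to the amine nitrogen N3. The reference compound `[H]/N=[C:9](/N)[CH2:2][CH2:6][NH2:3]` has the same chain. In both, C9-N3 forms, the bond from C9 to C2 breaks, and the bond from C6 to N3 breaks, which releases `N=C(N)N` and an alkene. The reacting atoms form a ring of four atoms at the transition state. The one change sits directly on C2, an atom that gives up a bond: there the methylideneamino member carries an imine nitrogen, and the hydrogen member carries a hydrogen.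

From the structures one would expect the electron pair of the breaking bond to C9 to stay largely on C2. The forecaster reasoned that the imine group should pull on that density through its nitrogen and that its pi system should spread it out. It reasoned that the group would also conjugate with the emerging alkene. The forecaster expected the methylideneamino member to have the lower barrier, by a gap of some kilocalories.

For what comes next, energies are given in electronic energy at ωB97M-V/def2-TZVP//B3LYP-D3(BJ)/def2-SVP in the gas phase, unless something else is named, and a barrier is counted from the minimum at the reactant end of the path. On the order of the two members, the blind forecast that the methylideneamino member would have the lower barrier holds: the barrier in electronic energy above the minimum at the reactant end of the path at ωB97M-V/def2-TZVP//B3LYP-D3(BJ)/def2-SVP in the gas phase for the methylideneamino member, 67.9 kcal/mol, is lower than that for the hydrogen member, 78.8 kcal/mol. The blind forecast of 4.0 kcal/mol for the gap by which the methylideneamino member would lie below the other, both barriers taken in electronic energy above the minimum at the reactant end of the path at ωB97M-V/def2-TZVP//B3LYP-D3(BJ)/def2-SVP in the gas phase, came out 6.9 kcal/mol too small. Stated directly, the barrier in electronic energy above the minimum at the reactant end of the path at ωB97M-V/def2-TZVP//B3LYP-D3(BJ)/def2-SVP in the gas phase of the methylideneamino member lies 10.9 kcal/mol below that of the hydrogen member.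

Now the transition states, for which the bond orders are of Wiberg's kind, in the IAO basis and the charges are IAO charges, at B3LYP-D3(BJ)/def2-SVP. The substituted atom comes up at once: the charge on C2 at the transition state of the methylideneamino member, -0.24 e, is more positive than that at the transition state of the hydrogen member, -0.57 e. Its partner in the breaking bond is C9, and the charge on C9 at the transition state of the methylideneamino member, 0.32 e, is more negative than that at the transition state of the hydrogen member, 0.35 e. The saddle point of the methylideneamino member has C9-C2 measuring 2.28 Å at the transition state of the methylideneamino member, and that of the hydrogen member has C2-C9 measuring 2.31 Å at the transition state of the hydrogen member.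

The new bond to nitrogen is next: C9-N3 at the transition state of the hydrogen member, 1.54 Å, is shorter than that bond at the transition state of the methylideneamino member, 1.60 Å. For the bond between C6 and N3, C6-N3 at the transition state of the hydrogen member, 1.67 Å, is longer than N3-C6 at the transition state of the methylideneamino member, 1.52 Å. Within each member, at the transition state of the methylideneamino member, N3-C6 is less advanced than C9-C2, and at the transition state of the hydrogen member, C6-N3 is less advanced than C2-C9. As for the place on the path, the transition state is central in both members. At the end of the step, the reaction energy in electronic energy between the minima at the two ends of the path at ωB97M-V/def2-TZVP//B3LYP-D3(BJ)/def2-SVP in the gas phase for the hydrogen member, 11.9 kcal/mol, is higher than that for the methylideneamino member, 9.7 kcal/mol.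

Which charge at the transition state goes along with the barrier in this pair?

In this pair the lower barrier in electronic energy above the minimum at the reactant end of the path at ωB97M-V/def2-TZVP//B3LYP-D3(BJ)/def2-SVP in the gas phase goes with the less negative charge on N3 at the transition state.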